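`N#[C:6][C@H:5](O)[C@@H:8](N)[C:7](=O)O`

C5 carries a hydroxyl group and a cyano group, whose carbon is C6. Its neighbour C8 carries an amino group and a carboxyl group, whose carbon is C7. Both C5 and C8 are stereocentres in the reactant, and each also bears one hydrogen. The reaction as drawn is `N#[C:6][C@H:5](O)[C@@H:8](N)[C:7](=O)O>>N/[CH:8]=[CH:5]/O.N#[C:6][C:7](=O)O`. Comparing the two sides, C5-C6 breaks, C8-C7 breaks and C7-C6 forms, so the cyano group passes from C5 to the carboxyl carbon. C5-C8 rises to a double bond, and this leaves `N/[CH:8]=[CH:5]/O`, with the hydroxyl group still on C5 and the amino group still on C8. The other fragment is `N#[C:6][C:7](=O)O`, in which the cyano carbon is joined to the carboxyl carbon. No hydrogen moves, and the cyano triple bond stays as drawn on both sides. At the transition state the reacting atoms C5, C6, C7 and C8 form a ring of four atoms.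

From the structures the forecaster reasoned that the oxygen lone pair on C5 should assist the loss of C6. That departure was thought to be the easiest event and the natural first move. The forecaster reasoned that the lone pair of the amino group on C8 could push electrons into the forming C5-C8 double bond and should help expel C7. It argued that C7 could accept the migrating cyano carbon only as its bond to C8 was breaking. The forecaster pictured C6 bridging C5 and C7 across a small ring. It judged that this constraint and the change of three sigma bonds would set the height of the barrier. It argued that the conjugated alkene and the new link between C6 and C7 should repay this change only in part. The forecaster concluded that the loosening of C5-C6 should run ahead of the formation of C7-C6. It expected a path in two stages, with C5-C6 stretching in the first and with C7-C6 forming and C8-C7 breaking in the second. The transition state should sit midway, with C6 partly bonded to C5 and C7.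

For the path itself, barriers are counted from the minimum at the reactant end of the path; unless something else is named they are given in electronic energy, in the gas phase, at B3LYP-D3(BJ)/def2-SVP. By bond order is meant the Wiberg bond order in the IAO basis. Three distances are worth watching: the cyano carbon to its old partner C5, the cyano carbon to its new partner C7, and the link from C7 to C8. 1% into the stretch of the path in which the bonds change, the electronic energy at B3LYP-D3(BJ)/def2-SVP in the gas phase stands at 29.3 kcal/mol above the minimum at the reactant end of the path; C7-C6 is 2.57 Å long (bond order 0.02), C5-C6 is 1.68 Å long (0.86), C8-C7 is 1.53 Å long (0.92).

How high does the path reach? The climb to the saddle point amounts to a barrier in electronic energy above the minimum at the reactant end of the path at B3LYP-D3(BJ)/def2-SVP in the gas phase that comes to 75.9 kcal/mol. The same saddle point carries a barrier in electronic energy above the minimum at the reactant end of the path at ωB97M-V/def2-TZVP//B3LYP-D3(BJ)/def2-SVP in the gas phase that comes to 76.8 kcal/mol. The blind forecast of 55.0 kcal/mol for the barrier in electronic energy above the minimum at the reactant end of the path at B3LYP-D3(BJ)/def2-SVP in the gas phase was 20.9 kcal/mol too low.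

Where does this saddle point stand on the path? The transition state comes at 60% of the stretch of the path in which the bonds change. The blind forecast that the transition state would be central holds: judged by how far the bond changes have come, the transition state is central. And how do the three bonds compare there? At the transition state, C7-C6 is less advanced than C5-C6, and at the transition state, C8-C7 is less advanced than C7-C6.

Do the bonds change together or one after the other? The pair to compare is the two bonds at the cyano carbon. C5-C6 is half changed at 20% of the stretch of the path in which the bonds change, and C7-C6 is half changed at 60% of that stretch. The link between the carboxyl carbon and its old neighbour is the remaining bond to place. C8-C7 is half changed at 76% of that stretch. In the calculation, along the path C8-C7 lags behind C5-C6. For the bonds at the cyano carbon, the blind forecast that C5-C6 would change before C7-C6 along the path holds: along the path C5-C6 changes before C7-C6. The forecast that the path would run in two stages does not hold: the path runs in one stage.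

On the far side of the saddle point, attention turns to the cyano carbon at its new partner and to the link from C7 to C8. 75% into the stretch of the path in which the bonds change, the electronic energy at B3LYP-D3(BJ)/def2-SVP in the gas phase stands at 67.9 kcal/mol above the minimum at the reactant end of the path; C7-C6 is 1.68 Å long (bond order 0.79), C5-C6 is 2.50 Å long (0.03), C8-C7 is 1.85 Å long (0.49). The point at 75% of that stretch is not the path's end: its energy stands 46.5 kcal/mol above the minimum at the product end of the path. The step has a reaction energy of 21.4 kcal/mol in electronic energy between the minima at the two ends of the path at B3LYP-D3(BJ)/def2-SVP in the gas phase.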